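`C/[N+:4]([CH2-:6])=[CH:7]\C#N.C1CC1[CH:9]=[CH2:3]`

Two bonds have to be made: C7-C9 forms and C6-C3 forms. That can be read straight from the structures, and it is worth checking atom by atom. The one partner is `C/[N+:4]([CH2-:6])=[CH:7]\C#N`. Its nitrogen N4 carries a formal positive charge, a methyl group, the methylene carbon C6 with a formal negative charge, and the carbon C7, which bears the cyano group. The other partner is `C1CC1[CH:9]=[CH2:3]`, an alkene whose inner carbon C9 carries a cyclopropyl ring and whose outer carbon C3 is a plain methylene end. The product is `C[N:4]1[CH2:6][CH2:3][C@H:9](C2CC2)[C@H:7]1C#N`. In it a ring of five atoms has closed, made up of the nitrogen and four carbons, with the cyano group and the cyclopropyl group on neighbouring ring carbons. The bond C9-C3 drops to a single bond, and so does N4-C7. The whole change is `C/[N+:4]([CH2-:6])=[CH:7]\C#N.C1CC1[CH:9]=[CH2:3]>>C[N:4]1[CH2:6][CH2:3][C@H:9](C2CC2)[C@H:7]1C#N`, and the shape of the transition state in the calculation is exo.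

So much for the drawing. What does it leave open? How high is the climb? Where on the path does the transition state lie? Do the new bonds change in one go or in separate stages? And how far is each of them at a given point?

A word on terms is needed here: by bond order is meant the Wiberg bond order in the IAO basis, by charge the IAO charge. An energy also means nothing until its convention is fixed: the level is B3LYP-D3(BJ)/def2-SVP in the gas phase and the energies are given in electronic energy, unless something else is named; a barrier is counted from the complex of the two partners.

Start at the reactant end and look at the two pairs of carbon atoms that are to be joined. In the calculation, at 1% of the stretch of the path in which the bonds change the electronic energy at B3LYP-D3(BJ)/def2-SVP in the gas phase is 1.7 kcal/mol above the complex of the two partners, with C7-C9 at 2.82 Å (bond order 0.06), C6-C3 at 2.75 Å (0.08).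

The next thing to know is the top of the path. Where is it? The computed path says that the transition state comes at 34% of the stretch of the path in which the bonds change. Look again at the same two distances there: at 34% of the stretch of the path in which the bonds change the electronic energy at B3LYP-D3(BJ)/def2-SVP in the gas phase is 5.0 kcal/mol above the complex of the two partners, with C7-C9 at 2.52 Å (bond order 0.22), C6-C3 at 2.30 Å (0.32). As a verdict on its position, judged by how far the bond changes have come, the transition state is early.

How high is that top, then? The climb comes out as a 5.0 kcal/mol barrier in electronic energy above the complex of the two partners at B3LYP-D3(BJ)/def2-SVP in the gas phase. A sceptic asks whether a second functional on the same geometry tells something else, and that check yields a 7.0 kcal/mol barrier in electronic energy above the complex of the two partners at ωB97M-V/def2-TZVP//B3LYP-D3(BJ)/def2-SVP in the gas phase.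

Now the question of how the bonds change. For the shape of the path as a whole, along the path the bonds change in one stage. For each new bond there is a marker of its own progress. In the computed bond orders, C7-C9 reaches half of its change at 57% of the stretch of the path in which the bonds change. For the other bond, C6-C3 reaches half of its change at 46% of that stretch.

What remains is the product end. What do the ring-closing distances and the energy look like there? On the computed path, at 97% of the stretch of the path in which the bonds change the electronic energy at B3LYP-D3(BJ)/def2-SVP in the gas phase is 34.7 kcal/mol below the complex of the two partners, with C7-C9 at 1.81 Å (bond order 0.83), C6-C3 at 1.57 Å (0.97).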